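The forecaster reasoned from the first look at the structures that a methylene carbon attached to a positively charged oxygen should be strongly electrophilic. The forecaster also reasoned that a terminal oxygen with a negative charge should be a good proton acceptor.

The reaction as drawn is `[CH2:6]=[O+:1][O-:8].CC(C)(C)[OH:3]>>CC(C)(C)[O:3][CH2:6][O:1][OH:8]`. The step drawn here, read from left to right, is a gas-phase addition of the O-H bond of a single water or alcohol molecule across a carbonyl oxide. Partner A is `[CH2:6]=[O+:1][O-:8]`, which bears O1, C6 and O8, and partner B is `CC(C)(C)[OH:3]`, which bears H3 and O3. In the drawing, C6 is double-bonded to O1, O1 carries the formal positive charge and O8 the formal negative charge, while O3 of partner B bears the tert-butyl group and H3. Reading across the arrow, C6-O3 is a new bond, O8-H3 is a new bond, O3-H3 breaks, and C6-O1 drops to a single bond. The product is a chain in which O3 is joined to C6, C6 to O1 and O1 to O8, and O8 carries the former H3.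

The forecaster judged O3 to be a modest nucleophile and H3 to be mildly acidic. It reasoned that O3 should attack C6 while H3 should pass to O8 in one concerted event. The forecaster argued that the two halves should reinforce each other, since charge arriving on O8 should be neutralised at once by the incoming proton. The forecaster concluded that a polar, charge-quenching addition of this kind should have a barrier lying over the separated molecules, with the partners first settling into a complex. The tert-butyl group on O3 was thought to add to that barrier, and the unsubstituted methylene carbon should limit the effect. Because the reaction should release much energy and the electrophile should be very reactive, the forecaster expected an early transition state. The forecaster expected C6-O3 to be still long there and O3-H3 to be only slightly stretched from its equilibrium value.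

In the calculation, the path has a single stage, and its transition state has a single imaginary frequency of 274i cm-1. Of the stretching of the three forming and breaking bonds in the imaginary mode, C6-O3 makes up 50%, and of the stretching of the three forming and breaking bonds in the imaginary mode, O8-H3 makes up 45%.

Start with the carbon-oxygen bond that forms at O3. Computed geometries give C6-O3 measuring 1.39 Å at the product end of the path and C6-O3 measuring 2.01 Å at the transition state. The forecast of 2.00 Å for C6-O3 is 0.01 Å shorter than the calculated value and counts as a hit.

The bond that breaks is the next to examine. The optimised structures have O3-H3 measuring 0.98 Å at the reactant end of the path and O3-H3 measuring 1.04 Å at the transition state. The forecast of 1.05 Å for O3-H3 is 0.01 Å longer than the calculated value and counts as a hit. At the receiving oxygen, the same path has O8-H3 measuring 1.58 Å and O8-H3 measuring 0.98 Å at the product end of the path.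

Lengths alone leave open how the electrons have moved, and the next question concerns the bonds themselves. By bond order is meant the Wiberg bond order in the IAO basis, by charge the IAO charge, at B3LYP-D3(BJ)/def2-SVP. The saddle point carries C6-O3 with a bond order of 0.33 at the transition state, O8-H3 with a bond order of 0.21 and O3-H3 with a bond order of 0.66. The drawn double bond of partner A appears as C6-O1 with a bond order of 1.45. C6-O3 has covered 32% of the way to its product bond order, and O8-H3 has covered 15% of the way to its product bond order. For the breaking bond, O3-H3 has covered 15% of the way to its product bond order. On average the three forming and breaking bonds stand at 20% of their change in bond order, with a synchronicity of 0.72 at the transition state. The blind forecast that the transition state would be early holds: the transition state is early.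

What of the orbitals and the electrons that pass between the molecules? Of the two frontier pairings, the gap from the HOMO of partner B to the LUMO of partner A at B3LYP-D3(BJ)/def2-SVP, 4.7 eV, is smaller than the gap from the HOMO of partner A to the LUMO of partner B at B3LYP-D3(BJ)/def2-SVP, 7.8 eV. Between the partners, partner A has taken up 0.11 e of charge at the transition state, and partner B has given up 0.11 e of charge at the transition state.

Energy is the remaining question, and unless something else is named, an energy here is an electronic energy at ωB97M-V/def2-TZVP on geometries from B3LYP-D3(BJ)/def2-SVP in the gas phase, and a barrier is counted from the separated molecules. Each partner pays for its shape at the transition state, and the electronic distortion energy of partner B at B3LYP-D3(BJ)/def2-SVP in the gas phase, 3.6 kcal/mol, is smaller than that of partner A, 12.1 kcal/mol. Against this stands an electronic interaction energy of -25.7 kcal/mol between the two distorted partners at the transition state at B3LYP-D3(BJ)/def2-SVP in the gas phase. Over the whole step the calculation yields a -53.2 kcal/mol reaction energy in electronic energy between the separate, relaxed molecules of the two sides at ωB97M-V/def2-TZVP//B3LYP-D3(BJ)/def2-SVP in the gas phase. For the climb to the saddle point there are two figures, and the one from the complex is a barrier in electronic energy above the complex of the two partners at ωB97M-V/def2-TZVP//B3LYP-D3(BJ)/def2-SVP in the gas phase that comes to 3.5 kcal/mol. The other is a barrier in electronic energy above the separated molecules at ωB97M-V/def2-TZVP//B3LYP-D3(BJ)/def2-SVP in the gas phase that comes to -7.4 kcal/mol. The blind forecast of 2.5 kcal/mol for the barrier in electronic energy above the separated molecules at ωB97M-V/def2-TZVP//B3LYP-D3(BJ)/def2-SVP in the gas phase lies 9.9 kcal/mol over the calculated value.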